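In `CC(=O)[CH:9]=[N+:1]=[N-:3].O=S(=O)(c1ccc(Cl)cc1)[C:4]#[N:2]>>CC(=O)[C@@H:9]1[N:1]=[N:3][N:2]=[C:4]1S(=O)(=O)c1ccc(Cl)cc1`, the bonds to be made are C9-C4 and N3-N2, and no pair of atoms loses its bond: C9-N1 drops to a single bond and C4-N2 drops to a double bond. As drawn, from left to right, this step is a 1,3-dipolar cycloaddition of a diazo compound to a nitrile.

The diazo compound `CC(=O)[CH:9]=[N+:1]=[N-:3]` holds its reacting atoms in a chain of three, C9, N1 and N3. C9 carries one hydrogen and an acetyl group, whose carbonyl carbon bears a methyl group, and C9 is joined by a double bond to N1. N1 bears the formal positive charge. N3 stands at the end of the chain with the formal negative charge and carries no substituent. The nitrile `[N:2]#[C:4]S(=O)(=O)c1ccc(Cl)cc1` has a triple bond between C4 and N2. C4 carries a sulfonyl group, whose sulfur bears two oxo oxygens and an aryl ring with chlorine para to the sulfur. N2 is the terminal atom of the nitrile and carries no substituent. Each new bond joins an end of the diazo chain to an end of the nitrile: C9 is linked to C4, and N3 is linked to N2. The two molecules become one, and no atom is lost.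

The product `CC(=O)[C@@H:9]1[N:1]=[N:3][N:2]=[C:4]1S(=O)(=O)c1ccc(Cl)cc1` contains a new ring of five atoms, C9, N1, N3, N2 and C4, and it has no formal charges. C9 is a stereocentre as drawn, bearing its hydrogen and the acetyl group, and C4 bears the sulfonyl group.

Geometries from B3LYP-D3(BJ)/def2-SVP; on them electronic energies in the gas phase, barriers from the separated molecules. This step's barrier reads 14.3 kcal/mol at B3LYP/def2-SVP and 5.7 kcal/mol at B3LYP-D3(BJ)/def2-SVP, a move by -8.6 kcal/mol. Eight of ten of the 47 steps of its class computed alike show a move between -8.7 kcal/mol and -5.2 kcal/mol, with a median of -6.6 kcal/mol: this step lies inside that span. A next step of this class computed alike: its barrier at B3LYP/def2-SVP plus the class's median, give or take 2.1 kcal/mol, is what to expect at B3LYP-D3(BJ)/def2-SVP: it held in eight of ten or more of these steps. For this step the sum is 7.7 kcal/mol and the barrier at B3LYP-D3(BJ)/def2-SVP 5.7 kcal/mol: 2.0 kcal/mol apart, within the allowance; taken as it is, the barrier at B3LYP/def2-SVP misses that at B3LYP-D3(BJ)/def2-SVP by 8.6 kcal/mol; this step is one of the 47 steps counted.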